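On seeing the two structures, the forecaster thought of a dipolar cycloaddition across a terminal alkene, expected to close a five-membered heterocycle in a single act. The drawn species set the frame: partner A is `[O-:9][N+:3]#[C:7]Cl`, which bears N3, C7 and O9, and partner B is `[CH2:2]=[CH:5]CN1C(=O)C=CC1=O`, which bears C2 and C5. In `Cl[C:7]#[N+:3][O-:9]` the chlorine sits on C7, and O9 carries the formal negative charge next to the positively charged N3. In `O=C1C=CC(=O)N1C[CH:5]=[CH2:2]` the alkene carbon C2 is the unsubstituted end, while C5 bears the methylene group that leads to the imide nitrogen. The product `O=C1C=CC(=O)N1C[C@@H:5]1[O:9][N:3]=[C:7](Cl)[CH2:2]1` contains a ring of five atoms in which C7-C2 and O9-C5 are the new bonds.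

The forecaster reasoned that the imide would act on the alkene only weakly through the intervening methylene group, so that no marked orbital bias was expected. It reasoned that the chlorine should make the dipole carbon somewhat more electrophilic. The carbon-carbon contact was therefore expected to be the shorter of the two at the saddle point, and the carbon-oxygen contact was expected to be the longer one. The forecaster argued that the oxygen would have to approach the more substituted alkene carbon. For the barrier, the forecaster assumed that the cost would come from bending the linear dipole and pyramidalising the alkene, and that part of the binding of the starting complex would be lost in free energy. Both contacts were expected to remain beyond bonding distance, and the forecaster inferred that the saddle point should come early on a path expected to release much energy.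

Geometry comes before energy in the computed account. The optimised saddle point, where the reacting atoms form a ring of five atoms, has C7-C2 at 2.22 Å at the transition state. On this carbon-carbon contact, the forecast of 2.15 Å for C7-C2 is 0.07 Å shorter than the calculated value and counts as a hit. The second contact of the same structure appears as O9-C5 at 2.50 Å. The forecast of 2.35 Å for O9-C5 is 0.15 Å shorter than the calculated value and counts as a hit. For reference, the finished ring shows C7-C2 at 1.51 Å at the product end of the path and O9-C5 at 1.45 Å.

A word on definitions is needed for the electronic measures: by bond order is meant the Wiberg bond order in the IAO basis, by charge the IAO charge, at B3LYP-D3(BJ)/def2-SVP. By this measure C7-C2 has made 27% of its change in bond order at the transition state, and O9-C5 has made 19% of its change in bond order. Within the dipole the analysis assigns a bond order of 2.07 for C7-N3 and a bond order of 1.40 for O9-N3, and the alkene retains a bond order of 1.69 for C2-C5. Regarding the exchange of charge between the fragments, partner A has taken up 0.05 e of charge at the transition state. As to where the saddle point lies along the path, the blind forecast that the transition state would be early holds: the saddle point is early.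

The energies need their convention stated: the level is ωB97M-V/def2-TZVP//B3LYP-D3(BJ)/def2-SVP in the gas phase and the energies are given in free energy (harmonic, 1 atm), unless something else is named; a barrier is counted from the complex of the two partners. The question of what deforming each fragment costs is answered at the level of the geometry, where the electronic distortion energy of partner B at B3LYP-D3(BJ)/def2-SVP in the gas phase, 3.4 kcal/mol, is smaller than that of partner A, 13.7 kcal/mol. Against these costs stands an electronic interaction energy of -16.1 kcal/mol between the two distorted partners at the transition state at B3LYP-D3(BJ)/def2-SVP in the gas phase. The reaction as a whole comes with a -49.7 kcal/mol reaction energy in free energy (harmonic, 1 atm) between the minima at the two ends of the path at ωB97M-V/def2-TZVP//B3LYP-D3(BJ)/def2-SVP in the gas phase. What remains is the climb itself, for which the calculation gives a 16.5 kcal/mol barrier in free energy (harmonic, 1 atm) above the complex of the two partners at ωB97M-V/def2-TZVP//B3LYP-D3(BJ)/def2-SVP in the gas phase. Set against that figure, the blind forecast of 17.0 kcal/mol for the barrier in free energy (harmonic, 1 atm) above the complex of the two partners at ωB97M-V/def2-TZVP//B3LYP-D3(BJ)/def2-SVP in the gas phase lies 0.5 kcal/mol over the calculated value and counts as a hit.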